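`C1CC1[N+:8](=[CH2:6])[O-:9].N#C/[CH:5]=[CH:4]/C#N>>N#C[C@@H:5]1[CH2:6][N:8](C2CC2)[O:9][C@H:4]1C#N`

`c1ccc([N+:8](=[CH2:6])[O-:9])cc1.N#C/[CH:5]=[CH:4]/C#N>>N#C[C@H:5]1[CH2:6][N:8](c2ccccc2)[O:9][C@@H:4]1C#N`

One class holds both reactions shown: taken from left to right as drawn, either one is a 1,3-dipolar cycloaddition of a nitrone to an alkene.

One swap separates the two: the cyclopropyl member has a cyclopropyl group on N8 where the phenyl member has a phenyl group, each attached through one of its ring carbons. On the left of each reaction stand two molecules. One is the nitrone, with N8 carrying the formal plus charge, double-bonded to the methylene carbon C6 and single-bonded to O9, which carries the formal minus charge. The other is the alkene, C5 double-bonded to C4, with a cyano group on each carbon, the two cyano groups trans across the double bond. On the right stands one neutral molecule, with a ring of five atoms running C6, C5, C4, O9, N8 and back to C6. The bookkeeping is the same for both members. C6-C5 forms and O9-C4 forms, and these are the two new bonds. C6-N8 drops to a single bond, C5-C4 drops to a single bond, and both formal charges are gone. Now the address of the swapped group. On the left it is bonded directly to N8, an atom whose bonds change. On the right it stands on N8 again, now a ring nitrogen, as a substituent outside the ring. C6 and O9, which take the new bonds, are the direct neighbours of N8, which places the group next to them. C5 and C4 are further off.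

The four reaction energies are electronic energies, computed for the gas phase; the structures of reactants and products were optimised once, at B3LYP-D3(BJ)/def2-SVP, and both levels use them; for both members the reaction energy is taken between the separate, relaxed molecules of the two sides, right-hand side less left-hand side; lower means further towards the negative; at 1.0 kcal/mol or less apart, two reaction energies are too close to call.

Taken at B3LYP-D3(BJ)/def2-SVP, the reaction energy is -25.5 kcal/mol in the cyclopropyl member's case and -29.5 kcal/mol in the phenyl member's; the two differ by 4.0 kcal/mol, with the phenyl member the lower.

The reaction energies at B3LYP-D3(BJ)/def2-TZVP are -20.3 kcal/mol (the cyclopropyl member) and -22.9 kcal/mol (the phenyl member): the phenyl member is lower in reaction energy by 2.6 kcal/mol.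

Subtracting the cyclopropyl member's reaction energy from the phenyl member's gives the energy of a formal exchange: the phenyl member's reaction forwards, the cyclopropyl member's backwards.

From B3LYP-D3(BJ)/def2-SVP to B3LYP-D3(BJ)/def2-TZVP, +5.2 kcal/mol is the shift of the cyclopropyl member's reaction energy and +6.6 kcal/mol that of the phenyl member's; with its sign, the difference is -4.0 kcal/mol before and -2.6 kcal/mol after the change, 1.4 kcal/mol apart.

In this class, where 286 pairs of 353 reactions are counted, a pair's difference changes by a median of 0.6 kcal/mol, against 7.1 kcal/mol for a reaction energy alone, both as sizes; in eight pairs out of ten the change is 1.1 kcal/mol or less; for the 195 pairs that can be ranked at B3LYP-D3(BJ)/def2-SVP, the ranking at B3LYP-D3(BJ)/def2-TZVP is the same in 176, reversed in none and too close to call in 19; that count includes this pair.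

Given a further pair from this class, take the difference at B3LYP-D3(BJ)/def2-TZVP to be its value at B3LYP-D3(BJ)/def2-SVP: within 1.1 kcal/mol of that value eight times out of ten; of the 195 ranked pairs the ranking survives in 176; one reaction energy alone shifts by 7.1 kcal/mol in the median, at least double the 0.6 kcal/mol of a difference; the counts compare one setting with the other and give no verdict on either level.

This pair's own difference changes by 1.4 kcal/mol between the two settings, outside the rule's 1.1 kcal/mol; at B3LYP-D3(BJ)/def2-SVP as at B3LYP-D3(BJ)/def2-TZVP, the lower reaction energy belongs to the phenyl member.

How often such an estimate holds was counted on some computed cases of the class; for further cases it may hold less often.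

The reaction energies are better taken from ωB97M-V/def2-TZVP, which on the same geometries gives -32.2 kcal/mol for the cyclopropyl member and -34.5 kcal/mol for the phenyl member.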